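`F/[CH:3]=[CH:4]/[CH:2]=[CH2:1].CC(=O)/[CH:5]=[CH:9]/Cl`

Notes to self on this series, written so I can pick it up cold later. One position changes: the group on C3 of the diene. Six groups get tried there: fluoro, chloro, bromo, methyl, trifluoromethyl and cyano. The dienes, in that order, are `C=C/C=C/F`, `C=C/C=C/Cl`, `C=C/C=C/Br`, `C=C/C=C/C`, `C=C/C=C/C(F)(F)F` and `C=C/C=C/C#N`. One other reactant serves all six, `CC(=O)/[CH:5]=[CH:9]/Cl`, with the acetyl group on C5 and a chlorine on C9.

The labelled reaction of the fluoro member stands for the rest: `F/[CH:3]=[CH:4]/[CH:2]=[CH2:1].CC(=O)/[CH:5]=[CH:9]/Cl>>CC(=O)[C@H:5]1[CH2:1][CH:2]=[CH:4][C@@H:3](F)[C@@H:9]1Cl`. C1-C5 and C3-C9 are the two new bonds, and the reacting atoms form a ring of six atoms at the transition state. C2-C4 rises to a double bond. C1-C2 drops to a single bond, C4-C3 drops to a single bond, and C5-C9 drops to a single bond as well.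

Now where the difference sits. C3 is itself a reacting atom, one end of the diene, and it is the carbon that bonds to C9. The varied group therefore stands right on a carbon of the new ring, and in the product, such as `CC(=O)[C@H:5]1[CH2:1][CH:2]=[CH:4][C@@H:3](F)[C@@H:9]1Cl`, it sits on the ring carbon next to the one with the chlorine. The other end of the diene, C1, is a bare methylene end in every member, and it bonds to C5, the carbon with the acetyl group.

Read by the atom bonded to C3, the six split into two sets of three. Fluoro, chloro and bromo put a halogen there. Methyl, trifluoromethyl and cyano put a carbon there, and that carbon carries three hydrogens, three fluorines, or a triple bond to nitrogen.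

Open questions for this series. How high are the barriers, and do these two sets stay apart in them? Which other quantity changes from member to member along with the barrier: the reaction energy, a length, a charge?

Convention for everything below: barriers are counted from the separated molecules; unless something else is named they are given in electronic energy, in the gas phase, at ωB97M-V/def2-TZVP//B3LYP-D3(BJ)/def2-SVP.

Fluoro and chloro go side by side: the barrier in electronic energy above the separated molecules at ωB97M-V/def2-TZVP//B3LYP-D3(BJ)/def2-SVP in the gas phase for the fluoro member, 17.5 kcal/mol, and that for the chloro member, 17.7 kcal/mol, are about the same. Bromo pairs with methyl in the calculation: the barrier in electronic energy above the separated molecules at ωB97M-V/def2-TZVP//B3LYP-D3(BJ)/def2-SVP in the gas phase for the bromo member, 17.6 kcal/mol, and that for the methyl member, 16.8 kcal/mol, are about the same. The remaining pair is trifluoromethyl and cyano: the barrier in electronic energy above the separated molecules at ωB97M-V/def2-TZVP//B3LYP-D3(BJ)/def2-SVP in the gas phase for the trifluoromethyl member, 18.6 kcal/mol, and that for the cyano member, 18.4 kcal/mol, are about the same. Across these three pairs the calculation has a range of 1.8 kcal/mol between the lowest and the highest value of the barrier in electronic energy above the separated molecules at ωB97M-V/def2-TZVP//B3LYP-D3(BJ)/def2-SVP in the gas phase in the series.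

Next, the overall energy of the step, one member at a time. The fluoro member comes with a reaction energy for the fluoro member of -47.6 kcal/mol in electronic energy between the separate, relaxed molecules of the two sides at ωB97M-V/def2-TZVP//B3LYP-D3(BJ)/def2-SVP in the gas phase. For chloro the calculation has a reaction energy for the chloro member of -46.5 kcal/mol in electronic energy between the separate, relaxed molecules of the two sides at ωB97M-V/def2-TZVP//B3LYP-D3(BJ)/def2-SVP in the gas phase. Bromo brings a reaction energy for the bromo member of -47.3 kcal/mol in electronic energy between the separate, relaxed molecules of the two sides at ωB97M-V/def2-TZVP//B3LYP-D3(BJ)/def2-SVP in the gas phase. Methyl stands at a reaction energy for the methyl member of -47.1 kcal/mol in electronic energy between the separate, relaxed molecules of the two sides at ωB97M-V/def2-TZVP//B3LYP-D3(BJ)/def2-SVP in the gas phase. Trifluoromethyl has a reaction energy for the trifluoromethyl member of -46.4 kcal/mol in electronic energy between the separate, relaxed molecules of the two sides at ωB97M-V/def2-TZVP//B3LYP-D3(BJ)/def2-SVP in the gas phase. Cyano comes with a reaction energy for the cyano member of -43.2 kcal/mol in electronic energy between the separate, relaxed molecules of the two sides at ωB97M-V/def2-TZVP//B3LYP-D3(BJ)/def2-SVP in the gas phase.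

On to the transition states, and a note on terms for what comes next: by bond order is meant the Wiberg bond order in the IAO basis, by charge the IAO charge, at B3LYP-D3(BJ)/def2-SVP. Place on the path, for all of them at once: the transition state is early in all six members.

C1-C5 is the new bond at the opposite end of the diene from the varied group. How long is it in each member at the transition state? In rising order of the length of C1-C5 at the transition state: the cyano member, 2.22 Å; the bromo member, 2.29 Å, and the chloro member, 2.29 Å, and the trifluoromethyl member, 2.30 Å, about the same; the fluoro member, 2.34 Å, and the methyl member, 2.34 Å, about the same.

Then the new bond on the substituted carbon. How long is C3-C9? The halogen members have C3-C9 measuring 2.14 Å at the transition state of the fluoro member, C3-C9 measuring 2.18 Å at the transition state of the chloro member and C3-C9 measuring 2.18 Å at the transition state of the bromo member. The members with a carbon on C3 have C3-C9 measuring 2.16 Å at the transition state of the methyl member, C3-C9 measuring 2.20 Å at the transition state of the trifluoromethyl member and C3-C9 measuring 2.23 Å at the transition state of the cyano member. For the cyano member the two new bonds can be set against each other directly: C3-C9 and C1-C5 are about equally far along at the transition state of the cyano member.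

Now charges, one atom at a time, beginning with the atom that carries the varied group. What charge does C3 hold across the six? In rising order of the charge on C3 at the transition state: the bromo member, -0.18 e, and the trifluoromethyl member, -0.18 e, and the cyano member, -0.17 e, about the same; the chloro member, -0.13 e; the methyl member, -0.09 e; the fluoro member, 0.18 e.

Its bonding partner C9 carries the chlorine in every member. What charge sits there? The halogen members show -0.13 e on C9 at the transition state of the fluoro member, -0.12 e on C9 at the transition state of the chloro member and -0.12 e on C9 at the transition state of the bromo member. The members with a carbon on C3 show -0.12 e on C9 at the transition state of the methyl member, -0.11 e on C9 at the transition state of the trifluoromethyl member and -0.11 e on C9 at the transition state of the cyano member.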